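How much does the barrier of this step depend on the kind of calculation, and what do I allow for on a next step of its class?

Start with the groups that sit on the reacting atoms in `C[C:6](=[CH2:9])[CH:1]1N[C:2]1(N)[CH2:3]N>>C[C:6]([CH3:9])=[CH:1]N/[C:2](N)=[CH:3]\N`: C1 bears one hydrogen and the alkenyl carbon C6, C2 bears an amino group, and C3, next to C2, bears an amino group and two hydrogens, one of them H3. This step is classed by the bonds that change in it: a carbon-hydrogen bond forms, a carbon-carbon bond breaks, a carbon-hydrogen bond breaks, two carbon-carbon single bonds become double bonds and a carbon-carbon double bond becomes a single bond; the other members are steps that start from one molecule, taken from two public data sets and computed anew, that share this pattern. Membership goes by the changing bonds and by which of them share an atom, not by what else the molecule bears; the largest member has 10 non-hydrogen atoms.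

The reactant is a three-membered ring of C1, C2 and one nitrogen that carries a hydrogen. C6 bears a methyl group and is double-bonded to the methylene end C9. H3 passes from C3 to C9: C3-H3 breaks and C9-H3 forms. C2-C1 breaks, and the ring opens. C2-C3 rises to a double bond, C6-C1 rises to a double bond, and C9-C6 drops to a single bond. At the saddle point the reacting atoms C1, C2, C3, H3, C9 and C6 form a ring of six atoms. The product is an open chain with two new carbon-carbon double bonds on either side of the former ring nitrogen, and C6 now bears two methyl groups.

Barriers from the minimum at the reactant end of the path, in electronic energy, in the gas phase, on geometries optimised at B3LYP-D3(BJ)/def2-SVP. At B3LYP-D3(BJ)/def2-SVP this step's barrier is 48.6 kcal/mol, at ωB97M-V/def2-TZVP 58.2 kcal/mol: a move by +9.6 kcal/mol. Its class, 50 steps computed alike, has a median of +6.9 kcal/mol for that change, with eight of ten from +5.2 kcal/mol to +10.1 kcal/mol: this step lies inside that span. For a next step of this class computed alike: add the class's median to the barrier at B3LYP-D3(BJ)/def2-SVP and allow for 3.2 kcal/mol: in eight of ten or more of these steps the sum lay that near the barrier at ωB97M-V/def2-TZVP. This step's own two misses: 9.6 kcal/mol with nothing added, 2.7 kcal/mol with the median added (55.5 kcal/mol against 58.2 kcal/mol); the second is within the allowance. The 50 steps counted include this step.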